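`O=[C:8]=[C:5](F)F.FC(F)(F)[C:9]#[CH:7]>>O=[C:8]1[C:5](F)(F)[C:9](C(F)(F)F)=[CH:7]1`

`N#CC[C:5](CC#N)=[C:8]=O.FC(F)(F)[C:9]#[CH:7]>>N#CC[C:5]1(CC#N)[C:8](=O)[CH:7]=[C:9]1C(F)(F)F`

As drawn, from left to right, either reaction is a [2+2] cycloaddition of a ketene with an alkyne to a cyclobutenone.

One thing differs between the two drawings, and it is on C5 of the ketene: the fluoro member has two fluorine atoms there, the cyanomethyl member two cyanomethyl groups, each a methylene carbon bearing a cyano group. The rest of the ketene reads alike in both: C5 is double-bonded to C8, and C8 is double-bonded to oxygen. The alkyne is one and the same molecule in the two members, a terminal alkyne with a triple bond between C7 and C9; C7 bears the hydrogen and C9 bears a trifluoromethyl group. In both reactions two new bonds form, C5-C9 and C8-C7. C5-C8 drops to a single bond, and C7-C9 drops to a double bond. No atom leaves either molecule. The changed groups sit directly on C5, an atom of the new C5-C9 bond. Each product is a cyclobutenone, a ring of four carbons. Going round it, C8 keeps its oxygen as a ketone, C5 is a saturated carbon holding the two fluorine atoms or the two cyanomethyl groups, C9 holds the trifluoromethyl group, C7 holds the hydrogen, and the ring double bond lies between C9 and C7.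

The geometries come from B3LYP-D3(BJ)/def2-SVP for both levels; both members' barriers are counted from the separated molecules; all barriers here are electronic energies in the gas phase; no lower barrier is named where the two lie within 1.0 kcal/mol.

At B3LYP-D3(BJ)/def2-SVP, the fluoro member has a barrier of 8.3 kcal/mol and the cyanomethyl member one of 24.7 kcal/mol; between the two lies a gap of 16.4 kcal/mol, the fluoro member being the lower.

At B3LYP-D3(BJ)/def2-TZVP the calculation gives 11.0 kcal/mol for the fluoro member and 28.6 kcal/mol for the cyanomethyl member, a gap of 17.6 kcal/mol with the fluoro member as the lower.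

Going from B3LYP-D3(BJ)/def2-SVP to B3LYP-D3(BJ)/def2-TZVP, the barrier of the fluoro member moves by +2.7 kcal/mol, that of the cyanomethyl member by +3.9 kcal/mol: the gap (the cyanomethyl member's barrier less the fluoro member's) goes from +16.4 kcal/mol to +17.6 kcal/mol and so moves by 1.2 kcal/mol.

Over 66 counted pairs, made of 59 reactions of this class, a single barrier moves by a median of 2.9 kcal/mol, the gap of a pair by a median of 0.9 kcal/mol, signs left aside; eight of ten gaps stay within 1.4 kcal/mol; counted over the 57 pairs whose gap is called at B3LYP-D3(BJ)/def2-SVP: the same order at B3LYP-D3(BJ)/def2-TZVP in 53, the other order in none, too close to call in 4; this pair is one of those counted.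

With a further pair of the class in view, the gap at B3LYP-D3(BJ)/def2-TZVP is usually found within 1.4 kcal/mol of the gap at B3LYP-D3(BJ)/def2-SVP; against a gap's 0.9 kcal/mol, a barrier's own median move is 2.9 kcal/mol: twice as much or more; what is counted is what the change of level does to a pair's gap, not the error of either level.

For this pair the gap's move is 1.2 kcal/mol: within the 1.4 kcal/mol that covers eight cases of ten; the fluoro member has the lower barrier at B3LYP-D3(BJ)/def2-SVP and at B3LYP-D3(BJ)/def2-TZVP alike: the order holds.

How often such an estimate holds was counted on some computed cases of the class; for further cases it may hold less often.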